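Here are the bonds to account for, in the reaction `O=[S:1]1(=O)[CH2:6][CH:2]=[CH:4][CH:7]=[C:8](c2ccccn2)[CH2:5]1>>O=[S:1]=O.c1ccc([C:8](/[CH:7]=[CH:4]\[CH:2]=[CH2:6])=[CH2:5])nc1`: C6-S1 has to break, and C5-S1 has to break. Does a bond have to form between atoms that stood apart? None does: the drawing marks two bonds that break and none that joins new partners. Now read the left-hand side atom by atom. The reactant holds a ring of seven members, and you walk round it from S1 to C6, C2, C4, C7, C8 and C5, then back to S1. S1 carries two oxygens, each joined to it by a double bond. C6 and C5 are methylene groups, one on each side of the sulfur. C2-C4 and C7-C8 are the double bonds of the ring, linked through the single bond C4-C7. On the right stand two molecules: sulfur dioxide, which holds S1 and its two oxygens, and an open carbon chain that runs C5, C8, C7, C4, C2, C6. The step drawn here, read from left to right, is a cheletropic loss of sulfur dioxide from a 2,7-dihydrothiepine 1,1-dioxide to a hexa-1,3,5-triene whose middle double bond is cis along the chain.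

What happens to the carbon skeleton as S1 leaves? Compare the drawn bonds along the chain. C6-C2 rises to a double bond. C4-C7 rises to a double bond. C8-C5 rises to a double bond. C2-C4 drops to a single bond, and C7-C8 drops to a single bond. Single and double bonds have traded places between C6 and C5, while the six carbons keep the order they had in the ring.

And what sits on the reacting atoms? C6 and C5 each carry two hydrogens and the sulfur, and nothing else. Their neighbours differ, though. C6 has C2 beside it, and C2 bears one hydrogen. C5 has C8 beside it, and C8 bears a pyridine ring, attached through the ring carbon next to the nitrogen. C4 and C7 each bear one hydrogen. Where is the pyridine ring in the product? It stays on C8, inside the chain, with the methylene end C5 beside it. Seen from S1, you have a carbon with one hydrogen one atom out on the C6 side, and a carbon with the pyridine ring one atom out on the C5 side.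

How far a bond has come means the share that it has made of its change in Wiberg bond order between the path's two ends; energies are electronic, at B3LYP-D3(BJ)/def2-SVP, in the gas phase, counted from the minimum at the reactant end of the path. The barrier comes to 20.0 kcal/mol, the reaction energy to +13.9 kcal/mol. The saddle point has C6-S1 at 2.59 Å (bond order 0.17) and C5-S1 at 2.17 Å (bond order 0.40). At the saddle point the two breaking bonds have come 64% of their way on the mean; its class, 106 steps computed alike, has a median of 64%, with eight of ten from 59% to 67%: this step lies inside that span. Cut in two at their median reaction energy, +12.3 kcal/mol, these steps part so: the less uphill half has its saddle points at a median of 63%, the other half at 65%: 2 points apart, the less uphill half the less far along, but step by step the tie is weak (a correlation of +0.47 between reaction energy and progress; under +0.50): in this class the two halves do not part clearly; this step is of the more uphill half. Three classes, computed alike and ordered by their median reaction energies, each with that median and, behind it, the median of how far the bonds have come at its saddle points: a Diels-Alder reaction, 3,936 steps: -35.1 kcal/mol, 35%; a Diels-Alder reaction of a 2-pyrone with an alkene, 181 steps: -14.4 kcal/mol, 40%; this step's class, 106 steps: +12.3 kcal/mol, 64%. Within 5 points of the median of this step's class: there lie eight of ten or more of its steps, and so much a next step of the class has to allow for. With the geometries unchanged, a better level, ωB97M-V/def2-TZVP, gives this step a barrier of 36.9 kcal/mol and a reaction energy of +24.7 kcal/mol. At ωB97M-V/def2-TZVP the median reaction energy for this step's class would be about +22 kcal/mol in place of +12.3 kcal/mol. At ωB97M-V/def2-TZVP the median reaction energy for the Diels-Alder reaction of a 2-pyrone with an alkene would be about -21 kcal/mol in place of -14.4 kcal/mol.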